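Question: for the addition of `C[Si](C)(C)[N:5]=[N+:6]=[N-:7]` to `[CH2:3]=[C:4](C)C=O`, what does "the barrier" mean, and which numbers may be quoted for it?

Begin with the groups on the reacting atoms. N5 of the azide carries the trimethylsilyl group, and N7 is the free end of the chain of three nitrogen atoms. C4 of the alkene carries a methyl group and the aldehyde group, and C3 is a methylene end. In the step `C[Si](C)(C)[N:5]=[N+:6]=[N-:7].C[C:4](C=O)=[CH2:3]>>C[Si](C)(C)[N:5]1[N:6]=[N:7][CH2:3][C@:4]1(C)C=O` the bond N5-C4 forms and the bond N7-C3 forms, so a ring of five atoms closes. C4-C3 and N5-N6 each drop to a single bond.

The forecaster reasoned that the aldehyde group makes the alkene electron-poor. It reasoned that the filled orbital of the azide would then interact with the empty orbital of the alkene, and, mistakenly, that joining N7 to C3 would be the electronically preferred orientation; that interaction in fact favours joining N5, the nucleophilic end of the azide, to C3. It expected the aldehyde group to bring the barrier down, while the loss of conjugation and the quaternary C4 next to the silyl group should push it up again. For the reaction energy the forecaster argued that trading two pi bonds for two sigma bonds should release energy, but that the same losses would limit the release.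

A convention comes before any energy: unless something else is named, an energy here is an electronic energy at ωB97M-V/def2-TZVP on geometries from B3LYP-D3(BJ)/def2-SVP in the gas phase, and a barrier is counted from the separated molecules. For the saddle point, the calculation gives a barrier of 20.0 kcal/mol in electronic energy above the separated molecules at ωB97M-V/def2-TZVP//B3LYP-D3(BJ)/def2-SVP in the gas phase. The blind forecast of 22.0 kcal/mol for the barrier in electronic energy above the separated molecules at ωB97M-V/def2-TZVP//B3LYP-D3(BJ)/def2-SVP in the gas phase came out 2.0 kcal/mol too high, which counts as a hit. On the energy of the whole step, the blind forecast of -24.0 kcal/mol for the reaction energy in electronic energy between the separate, relaxed molecules of the two sides at ωB97M-V/def2-TZVP//B3LYP-D3(BJ)/def2-SVP in the gas phase came out 2.6 kcal/mol too low.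

Now the kind of energy. With vibrations included, going from electronic energy to electronic energy with zero-point energy at B3LYP-D3(BJ)/def2-SVP in the gas phase raises the barrier, counted from the separated molecules, by 1.2 kcal/mol. For the enthalpy, going from electronic energy to enthalpy at B3LYP-D3(BJ)/def2-SVP in the gas phase moves the barrier, counted from the separated molecules, by 0.5 kcal/mol, which counts as about the same. The free energy is another matter: going from electronic energy to free energy (harmonic, 1 atm) at B3LYP-D3(BJ)/def2-SVP in the gas phase raises the barrier, counted from the separated molecules, by 15.3 kcal/mol. The standard state of a free energy for dissolved species is a concentration of one mole per litre for each species, in place of a pressure of one atmosphere. In that standard state the computed value is a barrier of 33.4 kcal/mol in free energy (harmonic, 1 M) above the separated molecules at ωB97M-V/def2-TZVP//B3LYP-D3(BJ)/def2-SVP in the gas phase. Treating the low modes after Grimme leaves a barrier of 33.4 kcal/mol in free energy (low modes after Grimme, 1 M) above the separated molecules at ωB97M-V/def2-TZVP//B3LYP-D3(BJ)/def2-SVP in the gas phase.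

Finally the starting point of the count. The two partners form a complex on their way to the saddle point, and from it the climb comes out as a barrier of 26.0 kcal/mol in electronic energy above the complex of the two partners at ωB97M-V/def2-TZVP//B3LYP-D3(BJ)/def2-SVP in the gas phase.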